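For the two reactions drawn below, which bonds change, and how high is each barrier in each of the five kinds of energy, from the electronic energy to the free energy?

The first reaction is `C[N:5]1C[CH:6]=[N:8]N[C:11]1=O>>C[N:5]1C[C@H:6]1[N:8]1N[C:11]1=O` and the second reaction is `C1C[C@H:9]2N1[C@H:4]2[CH:7]=[O:13]>>C1C[C+:9]2N1[C@H:4]2[CH-:7][OH:13]`.

What goes into the first reaction is `C[N:5]1C[CH:6]=[N:8]N[C:11]1=O`, a single ring of six atoms. Going round it one meets N5, which bears a methyl group, then a methylene group, then C6 with its one hydrogen, then N8, then a nitrogen that carries a hydrogen, and then the carbonyl carbon C11, which is bonded back to N5. C6 and N8 are joined by a double bond, and C11 is bonded to two ring nitrogens and to the carbonyl oxygen outside the ring. Four bonds change on the way to `C[N:5]1C[C@H:6]1[N:8]1N[C:11]1=O`. N5-C11 breaks, and the six-membered ring is opened. N5-C6 forms, and N5, the methylene carbon and C6 then make a ring of three atoms. C11-N8 forms, and N8, the neighbouring nitrogen with its hydrogen and C11 make another ring of three atoms, with the carbonyl oxygen still on C11. C6-N8 drops to a single bond, and this bond is the link between the two new rings in the product. At the transition state the reacting atoms N5, C6, N8 and C11 form a ring of four atoms. New at the end are two three-membered rings and a stereocentre at C6; gone are the six-membered ring and the carbon-nitrogen double bond. How high is the barrier of this exchange?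

Each barrier is counted from the minimum at the reactant end of the path; all stand at ωB97M-V/def2-TZVP on geometries from B3LYP-D3(BJ)/def2-SVP in the gas phase. The frequencies at B3LYP-D3(BJ)/def2-SVP give the zero-point and thermal terms; the temperature is 298.15 K. For the first reaction, in kcal/mol: 98.0 in electronic energy, 95.1 with zero-point energy, 94.9 as an enthalpy, 95.6 as a free energy (harmonic, 1 atm), 95.6 as a free energy (low modes after Grimme, 1 M).

What goes into the second reaction is `C1C[C@H:9]2N1[C@H:4]2[CH:7]=[O:13]`, a molecule of two fused rings with an aldehyde group. C4, C9 and the one nitrogen make a ring of three atoms. C9, two methylene groups and the same nitrogen make a ring of four atoms, and the two rings share the bond between C9 and the nitrogen. C4 bears the aldehyde group, whose carbon is C7 and whose oxygen is O13. C9 bears the hydrogen H9. On the way to `C1C[C+:9]2N1[C@H:4]2[CH-:7][OH:13]` this hydrogen changes its place. C9-H9 breaks and O13-H9 forms. O13-C7 drops to a single bond. Both rings are drawn unchanged. New at the end are a hydroxyl group on C7, a formal positive charge on C9 and a formal negative charge on C7; gone are the aldehyde group and the hydrogen on C9. How high is the barrier of this shift?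

The barrier of the second reaction, kind by kind, in kcal/mol: 98.8 (electronic energy), 94.8 (with zero-point energy), 94.6 (enthalpy), 95.4 (free energy, harmonic, 1 atm), 95.3 (free energy, low modes after Grimme, 1 M).

Now the two side by side: in the second reaction a hydrogen is among the atoms whose bonds form or break, in the first reaction none is; both start from one molecule and end as one. Read off the drawings, the two have several things in common. Each starts from a neutral ring compound with a carbonyl group and nitrogen in the ring, and each product contains a three-membered ring with a nitrogen in it. In much else they differ. In the first reaction the ring skeleton itself is rebuilt: one ring goes in, two come out, and the carbonyl group is kept. In the second reaction both rings are kept, one hydrogen changes its place, the carbonyl group is turned into a hydroxyl group, and formal charges are drawn that the starting molecule lacks. The product of the first reaction is drawn free of formal charges. The first starting molecule holds three nitrogens, the second holds one. Two bonds form and one breaks in the first reaction; one forms and one breaks in the second.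

What does the zero-point energy do to each barrier? In the calculation, adding zero-point energy moves the second reaction's barrier by -4.0 kcal/mol and the first reaction's by -2.9 kcal/mol: the second reaction's step is the lower by 1.1 kcal/mol. What does the step from enthalpy to free energy do? Here going from enthalpy to free energy (harmonic, 1 atm) moves the first reaction's barrier by +0.7 kcal/mol and the second's by +0.8 kcal/mol: about the same step in both. From 1 atm to 1 M neither free-energy barrier moves: in each reaction one species becomes one saddle point. Where does each zero-point step stand among computed reactions of its own kind? On one side, the first reaction's zero-point step, -2.9 kcal/mol, lies between the first and the last tenth of the 4,051 computed reactions from one molecule with no hydrogen among the atoms whose bonds form or break: median -1.8 kcal/mol, first and last tenth -3.3 kcal/mol and -0.8 kcal/mol. On the other side, among the 2,900 computed reactions from one molecule with a hydrogen among the atoms whose bonds form or break the zero-point step has a median of -3.7 kcal/mol and its first and last tenth at -5.5 kcal/mol and -2.6 kcal/mol: the second reaction's, -4.0 kcal/mol, lies between these two tenths. Which barrier stands above the other at the two ends of the walk? The calculation finds that in electronic energy the two barriers lie within 1.0 kcal/mol of each other; in free energy (low modes after Grimme, 1 M) the first reaction's is the higher by 0.3 kcal/mol. As in 81 of 100 pairs of this kind, the reaction with a hydrogen among the atoms whose bonds form or break has the lower zero-point step.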